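`N#C[c:1]1[cH:2][cH:8]o[cH:4]1.N#C[C:6]#[CH:9]`

The ring of six atoms in which the bonds change runs C1, C2, C8, C9, C6, C4, and the reaction that closes it is `N#C[c:1]1[cH:2][cH:8]o[cH:4]1.N#C[C:6]#[CH:9]>>N#C[C:1]1=[CH:2][C@@H:8]2O[C@H:4]1[C:6](C#N)=[CH:9]2`. One partner is a furan: a five-membered ring of C1, C2, C8, C4 and one oxygen, with that oxygen bonded to both C8 and C4. A cyano group sits on C1, right next to C4, while C2, C8 and C4 each carry one hydrogen. The other partner is cyanoacetylene, a carbon-carbon triple bond between C6, which bears a cyano group, and C9, which bears a hydrogen. The two molecules join at the ends of the furan's four-carbon stretch: C8-C9 forms between two carbons that each carry a hydrogen, and C4-C6 forms between the hydrogen-bearing carbon beside C1 and the cyano-bearing end of the alkyne. Inside the furan, C1-C4 and C8-C2 each drop to a single bond and C2-C1 rises to a double bond, and the alkyne's C9-C6 drops to a double bond. The product has a new six-membered carbon ring, with the oxygen linking C4 and C8 across it, and C4 and C8 are now each bonded to one hydrogen, the oxygen and two ring carbons.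

For this reaction's class there is a card (a summary in numbers, counted over reactions of one class), made from 36 reactions that we computed ourselves; as drawn, each is a Diels-Alder reaction with an alkyne as the dienophile; without exception they pair cyanoacetylene or dicyanoacetylene with a cyclopentadiene or a furan that bears one group, or with a 1,3-butadiene that bears one or two groups; each holds 10 to 11 non-hydrogen atoms in all. All energies here are electronic, at ωB97M-V/def2-TZVP//B3LYP-D3(BJ)/def2-SVP in the gas phase, and a barrier is measured from the separated molecules. From 15.7 kcal/mol to 22.2 kcal/mol run the middle eight tenths of the card's barriers; the median of all is 17.5 kcal/mol. How far the median of the others carries as an estimate, the members show: left out in turn and given it, they are missed by 2.0 kcal/mol on the mean; for 64% of them it lies within two kcal/mol. For this reaction, left out of the count, the card says 17.4 kcal/mol. Computed for this reaction itself, the barrier is 23.9 kcal/mol. Of the card's barriers eight in ten fill a range, and this one lies over its upper end. The estimate is 6.5 kcal/mol too low; this miss is larger than the card's mean error, 2.0 kcal/mol. For the two forming bonds the card keeps two counts: one of the shorter and one of the longer in each reaction; at the saddle point, eight of ten of the card's reactions show the shorter forming bond (C8-C9 here) at 1.97 Å to 2.21 Å; estimate 2.07 Å, calculation 2.01 Å; eight of ten of the card's reactions show the longer forming bond (C4-C6 here) at 2.37 Å to 2.76 Å; estimate 2.52 Å, calculation 2.32 Å.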